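The trimethylsilyl member is drawn as `C[Si](C)(C)/[CH:7]=[CH:9]/[CH2:2][B:5](Cl)Cl>>C[Si](C)(C)[C@H:7]([CH:9]=[CH2:2])[B:5](Cl)Cl`, and the cyclopentyl member as `Cl[B:5](Cl)[CH2:2]/[CH:9]=[CH:7]/C1CCCC1>>Cl[B:5](Cl)[C@H:7](C1CCCC1)[CH:9]=[CH2:2]`. Read from left to right, both reactions drawn here are of one class: each is a 1,3-borotropic shift of an allylboron compound.

Common to both reactions is the reacting frame. Each starting molecule holds a chain of three carbons, C2, C9 and C7, with a double bond between C9 and C7. The methylene end of this chain, C2, bears B5, a boron atom that also carries two chlorine atoms. In both reactions the new bond B5-C7 forms and B5-C2 breaks. C9-C7 drops to a single bond, and C2-C9 rises to a double bond. The two chlorine atoms stay on B5. The reactions differ in one group, and that group sits directly on C7, an atom that gains a bond to boron. In the trimethylsilyl member it is a silicon atom carrying three methyl groups, bound to C7 through silicon. In the cyclopentyl member it is a saturated carbon ring, bound to C7 through one ring carbon. The cyclopentyl ring has five carbons. In each product C7 is a stereocentre of one drawn configuration, holding boron, hydrogen, the changed group and C9, while C9 and C2 form a terminal vinyl group.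

The kind of energy and the level stay the same throughout: electronic energy, at B3LYP-D3(BJ)/def2-SVP; each structure is the one optimised in the gas phase, and the solvent model is laid on it by a single point; no lower barrier is named where the two lie within 1.0 kcal/mol; the zero of both barriers is the reactant at its lowest located minimum. In the gas phase the barrier is 21.2 kcal/mol for the trimethylsilyl member and 23.3 kcal/mol for the cyclopentyl member; the gap is 2.1 kcal/mol, and the lower barrier is the trimethylsilyl member's. For the trimethylsilyl member the barrier in a conductor-like polarizable continuum model of acetonitrile is 18.4 kcal/mol, for the cyclopentyl member it is 20.1 kcal/mol; the trimethylsilyl member's is the lower by 1.7 kcal/mol. Going from the gas phase to the conductor-like model of acetonitrile, the barrier of the trimethylsilyl member moves by -2.8 kcal/mol, that of the cyclopentyl member by -3.2 kcal/mol; taken as the cyclopentyl member's barrier less the trimethylsilyl member's, the gap is +2.1 kcal/mol in the gas phase and +1.7 kcal/mol in the conductor-like model of acetonitrile, a move of 0.4 kcal/mol. With 90 pairs of 91 reactions of this class counted, barriers move by 0.5 kcal/mol in the median, gaps by 0.2 kcal/mol, each taken without its sign; in eight of ten pairs the gap moves by 0.4 kcal/mol at most; where the gap is called in the gas phase, in 56 pairs, the order holds in the conductor-like model of acetonitrile in 54, turns in none and is too close to call in 2; this pair is among those counted. Where a further pair of the class comes in, what the gap is in the gas phase serves as the estimate in the conductor-like model of acetonitrile, and 0.4 kcal/mol is what eight of ten keep within; a barrier by itself moves by 0.5 kcal/mol in the median, at least twice as far as a gap (0.2 kcal/mol); how true the continuum model is lies outside these numbers. For this pair the gap's move is 0.4 kcal/mol: within the 0.4 kcal/mol of eight in ten; the order of the two holds, with the trimethylsilyl member the lower in the gas phase as in the conductor-like model of acetonitrile.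

How often such an estimate holds was counted on some computed cases of the class; for further cases it may hold less often.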